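`Cc1cc(OC(C)C)c[n:1][c:2]1[N:5]=[N+:6]=[N-:4]`

The bond we have to make is N1-N4, and the drawing marks none as broken: `Cc1cc(OC(C)C)c[n:1][c:2]1[N:5]=[N+:6]=[N-:4]>>Cc1cc(OC(C)C)c[n:1]2[c:2]1[n:5][n:6][n:4]2`. Let us read the left side slowly, with the board in front of us. N1 is the nitrogen of the six-membered ring. C2 is its neighbour in that ring, and C2 carries the chain N5, N6, N4, with N4 at the open end of the chain. In the drawing, N6 bears a formal positive charge and N4 a formal negative charge. The ring has two other substituents: a methyl group on the ring carbon bonded to C2, and an isopropoxy group on the ring carbon across from C2. On the right side, N1 is bonded to three atoms: C2, its other ring neighbour and N4. The drawn product holds a five-membered ring of one carbon and four nitrogens, fused to the six-membered ring. No formal charges are drawn on that side.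

The step drawn here, read from left to right, is an azide-tetrazole ring closure. The path has a single stage.

From here on we want numbers, and they need a convention: unless something else is named, an energy here is an electronic energy at B3LYP-D3(BJ)/def2-SVP in the gas phase and a barrier is counted from the minimum at the reactant end of the path. For the bonds we agree on one more: charges are IAO charges and bond orders are Wiberg bond orders in the IAO basis.

Now we walk along the path from the left-hand structure. The atoms to watch are N1 and N4. 26% into the stretch of the path in which the bonds change, the electronic energy at B3LYP-D3(BJ)/def2-SVP in the gas phase stands at 18.4 kcal/mol above the minimum at the reactant end of the path; N1-N4 is 2.21 Å long (bond order 0.24).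

Where does the transition state lie? The transition state is reached at 47% of the stretch of the path in which the bonds change. How far has the bond change come there? Judged by how far the bond change has come at the transition state, 36% (under 40% early, over 60% late), the transition state is early; the per cent of the stretch says where it lies on the way, which is another measure. How high is the climb to the transition state? The calculation finds a 20.1 kcal/mol barrier in electronic energy above the minimum at the reactant end of the path at B3LYP-D3(BJ)/def2-SVP in the gas phase. Beside it stands a 19.5 kcal/mol barrier in electronic energy above the minimum at the reactant end of the path at ωB97M-V/def2-TZVP//B3LYP-D3(BJ)/def2-SVP in the gas phase.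

N1-N4 is again the bond to look at. 51% into the stretch of the path in which the bonds change, the electronic energy at B3LYP-D3(BJ)/def2-SVP in the gas phase stands at 20.0 kcal/mol above the minimum at the reactant end of the path; N1-N4 is 1.95 Å long (bond order 0.49). From the point at 51% of that stretch the energy has 20.2 kcal/mol yet to fall to the minimum at the product end of the path. The computed step has a reaction energy of -0.2 kcal/mol in electronic energy between the minima at the two ends of the path at B3LYP-D3(BJ)/def2-SVP in the gas phase.

And at what point of the stretch does N1-N4 reach the middle of its change? N1-N4 reaches half of its change at 60% of the stretch of the path in which the bonds change.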